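`C=CC[N+:6](=[CH2:4])[O-:2].C/[CH:8]=[CH:5]/C=O`

C4-C5 and O2-C8 are the two bonds to be made, and no bond is broken outright, in this reaction: `C=CC[N+:6](=[CH2:4])[O-:2].C/[CH:8]=[CH:5]/C=O>>C=CC[N:6]1[CH2:4][C@H:5](C=O)[C@@H:8](C)[O:2]1`. The step drawn here, read from left to right, is a 1,3-dipolar cycloaddition of a nitrone to an alkene.

What are the two molecules? The nitrone is `C=CC[N+:6](=[CH2:4])[O-:2]`. Its C4 is a methylene end, joined to N6 by a double bond. N6 bears a formal positive charge and an allyl group, and O2, singly bonded to N6, bears a formal negative charge. The alkene is `C/[CH:8]=[CH:5]/C=O`, an aldehyde called butenal. C5 and C8 are the two carbons of its double bond, and each carries one hydrogen. C5 bears the aldehyde group and C8 bears a methyl group, and the two groups stand trans across C5-C8 as drawn.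

Which end meets which? The methylene carbon C4 meets C5, the carbon with the aldehyde group, and C4-C5 is a new bond. The oxygen O2 meets C8, the carbon with the methyl group, and O2-C8 is a new bond. In the same step, C4-N6 drops to a single bond and C5-C8 drops to a single bond. At the saddle point the reacting atoms form a ring of five atoms, and the shape is endo, with the carbonyl of the aldehyde group s-cis to the C5-C8 double bond.

What about the other double bonds? The carbon-carbon double bond of the allyl group and the carbonyl of the aldehyde group are drawn unchanged on both sides.

What is new in the product, `C=CC[N:6]1[CH2:4][C@H:5](C=O)[C@@H:8](C)[O:2]1`? It has a saturated ring of five atoms, closed by the two new bonds. N6 and O2 are now neutral, and C5 and C8 are stereocentres.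

Geometries from B3LYP-D3(BJ)/def2-SVP; on them electronic energies in the gas phase, barriers from the complex of the two partners. The barriers here count from the complex to which the two molecules first bind: at B3LYP-D3(BJ)/def2-SVP it lies 11.2 kcal/mol below them, and from them the barrier would read -1.3 kcal/mol, a negative number. The depth of the complex is no sharp number here: in a double-zeta basis close partners borrow each other's basis functions, and that lowers both the complex and the transition state by a few kcal/mol against the separated molecules. This step's barrier reads 9.9 kcal/mol at B3LYP-D3(BJ)/def2-SVP and 11.1 kcal/mol at ωB97M-V/def2-TZVP, a move by +1.2 kcal/mol. Over 386 steps of the class, computed alike, that change has a median of +2.8 kcal/mol; its middle eight tenths run from +1.4 kcal/mol to +4.1 kcal/mol: this step lies under the lower end of that span. For a next step of this class computed alike: add the class's median to the barrier at B3LYP-D3(BJ)/def2-SVP and allow for 1.4 kcal/mol: in eight of ten or more of these steps the sum lay that near the barrier at ωB97M-V/def2-TZVP. For this step the sum did not come within the allowance: 12.7 kcal/mol, 1.6 kcal/mol from its barrier at ωB97M-V/def2-TZVP; with nothing added the two barriers lie 1.2 kcal/mol apart; this step is one of the 386 steps counted.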